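The bromo member is drawn as `Br[C:5]([CH:6]=[C:9]=[O:2])=[O:4].[CH2:3]=[O:8]>>Br[C:5]1=[CH:6][C:9](=[O:2])[O:8][CH2:3][O:4]1`: a ketene with its central carbon C9 joined through C6 to the acyl carbon C5, and formaldehyde as the partner. C5 carries the bromine and the carbonyl oxygen O4. The trifluoromethyl member `[O:2]=[C:9]=[CH:6][C:5](=[O:4])C(F)(F)F` has that group on C5 in place of the bromine, and everything else stays as drawn. Two new bonds form, O4-C3 and C9-O8. The product `[O:2]=[C:9]1[CH:6]=[C:5](Br)[O:4][CH2:3][O:8]1` has a six-membered ring. The group that varies sits on C5, which forms neither new bond, next to O4, which forms one, and two bonds from C9.

From the structures the forecaster expected O8 to attack the ketene carbon C9, and it reasoned that the electrophilicity of C9 would mainly govern the barrier. A trifluoromethyl group should withdraw electron density strongly and should make C9 more electrophilic. A bromine on C5 should withdraw as well, but its lone pair should give some density back into the carbonyl. The forecaster expected the trifluoromethyl member to have the lower barrier, and it expected the gap between them to be one of degree, with both groups withdrawing.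

Barriers are counted from the separated molecules; unless something else is named they are given in electronic energy, in the gas phase, at ωB97M-V/def2-TZVP//B3LYP-D3(BJ)/def2-SVP. The blind forecast that the trifluoromethyl member would have the lower barrier holds: the barrier in electronic energy above the separated molecules at ωB97M-V/def2-TZVP//B3LYP-D3(BJ)/def2-SVP in the gas phase for the trifluoromethyl member, 2.3 kcal/mol, is lower than that for the bromo member, 5.3 kcal/mol. As to the size of the separation, the blind forecast of 1.5 kcal/mol for the gap by which the trifluoromethyl member would lie below the other, both barriers taken in electronic energy above the separated molecules at ωB97M-V/def2-TZVP//B3LYP-D3(BJ)/def2-SVP in the gas phase, came out 1.5 kcal/mol too small, which counts as a hit. In the calculation, the barrier in electronic energy above the separated molecules at ωB97M-V/def2-TZVP//B3LYP-D3(BJ)/def2-SVP in the gas phase of the bromo member lies 3.0 kcal/mol above that of the trifluoromethyl member.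

O4 is the atom next to the varied group. The bond to ask about next is O4-C3. For this bond, O4-C3 at the transition state of the trifluoromethyl member, 2.25 Å, is longer than that bond at the transition state of the bromo member, 2.15 Å. By bond order is meant the Wiberg bond order in the IAO basis, at B3LYP-D3(BJ)/def2-SVP. In those terms, the share of its change in bond order that O4-C3 has made at the transition state of the trifluoromethyl member, 13%, is smaller than that at the transition state of the bromo member, 20%. The other new bond, C9-O8, closes on the ketene carbon, two bonds from C5 by way of C6. Here C9-O8 at the transition state of the bromo member, 1.93 Å, is shorter than that bond at the transition state of the trifluoromethyl member, 2.13 Å, and the share of its change in bond order that C9-O8 has made at the transition state of the trifluoromethyl member, 18%, is smaller than that at the transition state of the bromo member, 31%. Within one member the two distances stand side by side as well: C9-O8 at the transition state of the bromo member, 1.93 Å, is shorter than O4-C3, 2.15 Å, and C9-O8 at the transition state of the trifluoromethyl member, 2.13 Å, is shorter than O4-C3, 2.25 Å. On the position along the path, the transition state is early in both members. The step ends in the ring product for both groups. For the two sides of the step, the reaction energy in electronic energy between the separate, relaxed molecules of the two sides at ωB97M-V/def2-TZVP//B3LYP-D3(BJ)/def2-SVP in the gas phase for the trifluoromethyl member, -34.1 kcal/mol, is lower than that for the bromo member, -24.6 kcal/mol.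

Does the C9-O8 distance at the transition state go along with the barrier here?

In this pair the lower barrier in electronic energy above the separated molecules at ωB97M-V/def2-TZVP//B3LYP-D3(BJ)/def2-SVP in the gas phase goes with the longer C9-O8 distance at the transition state.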